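Here is the step as drawn: `c1(N(CCC)CCC)[nH]c(=O)c2c(n1)c(OC[CH:9]=[CH2:6])[c:7]c1c2oc2ccccc12>>CCCN(CCC)c1nc2c(c3oc4ccccc4c3[c:7]3c2OC[C@H:9]3[CH2:6])c(=O)[nH]1`. C7 is a ring carbon with an open valence. One of its ring neighbours carries the ether oxygen of an allyl group, and the other belongs to the fused furan unit. From that oxygen the chain runs through a methylene to C9, which is double-bonded to the terminal carbon C6. The fused pyrimidinone ring carries a dipropylamino group. One bond has to form, C9-C7, and C6-C9 becomes a single bond. In the product, C6 is a methylene radical end on C9. Read left to right, the step is a five-membered ring closure by an aryl radical onto an allyl group.

The forecaster reasoned that an unpaired electron in an in-plane orbital should make the aryl radical very reactive. It expected a strongly exothermic closure and an early transition state. The forecaster judged that pinching the angles at the ring carbons should raise the barrier above that of the simplest aryl case. It expected the forming C9-C7 bond to be long but limited by the tight ring geometry.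

The optimised structures show a C9-C7 length of 2.29 Å at the saddle point, against C9-C7 measuring 1.52 Å in the path's last minimum. On the forming bond, the blind forecast of 2.32 Å for C9-C7 at the transition state is 0.03 Å longer than the calculated value. For the alkene bond the computation shows C6-C9 of length 1.32 Å at the path's reactant end, C6-C9 measuring 1.35 Å at the transition state and C6-C9 measuring 1.48 Å at the path's product end.

How high is the climb? Counting starts at the starting minimum, in gas-phase electronic energy. Both geometries and energies were taken from a neural network potential, OrbMol v2. The closure has a barrier of 2.3 kcal/mol. The blind guess of 5.0 kcal/mol for the barrier lies 2.7 kcal/mol over the calculated value. The new ring comes with a -33.3 kcal/mol reaction energy between the path's two minima. The barrier comes from one starting conformer. The potential imitates ωB97M-V/def2-TZVPD.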